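Bonds to make and break, reading off `C/[CH:9]=[CH:4]/[CH:5]=[CH:8]\[C:3](C1CCC1)=[C:7]=O>>C[C@H:9]1[CH:4]=[CH:5][CH:8]=[C:3](C2CCC2)[C:7]1=O`: C7-C9 forms, the one new sigma bond of this step, and no bond is drawn as breaking outright. Everything else is double bonds moving along the chain. Note to self: keep the labels straight here. The reactant is an open-chain ketene. C7 carries the oxygen and is doubly bonded to C3, and C3 carries the conjugated diene, which runs through C8, C5 and C4 to its end carbon, C9. Beside the ketene, C3 bears a cyclobutyl group; C9 bears a methyl group and one hydrogen. When C7 and C9 join, C7-C3 drops to a single bond, C8-C5 drops to a single bond and C4-C9 drops to a single bond, while C3-C8 rises to a double bond and C5-C4 rises to a double bond. The product is a cyclic ketone, with a new carbocycle of six atoms. C9 is now a stereocentre, bearing its methyl group, its hydrogen and the new bond to C7, and C7 is now the ketone carbon, bonded to C3 and C9.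

This reaction's class has a card (a summary in numbers, counted over reactions of one class), which rests on 33 reactions of our own computing; each is, as drawn, a six-electron ring closure of a dienylketene to a cyclohexa-2,4-dienone; these reactions all start from a dienylketene with an (E) methyl group on the diene's end carbon and a group on the ketene's outer carbon. Electronic energies throughout, at ωB97M-V/def2-TZVP//B3LYP-D3(BJ)/def2-SVP in the gas phase; barriers are measured from the minimum at the reactant end of the path. Half of the card's barriers lie under 8.9 kcal/mol, half over it; the middle eight tenths reach from 4.7 kcal/mol to 10.9 kcal/mol. With each member left out in turn, the median of the others misses its barrier by 1.6 kcal/mol on the mean and comes within two kcal/mol for 67% of them. The other members' median gives this reaction 8.9 kcal/mol. The barrier that the calculation finds for this reaction is 9.2 kcal/mol. Against the card's middle eight tenths this barrier lies inside the span. By 0.3 kcal/mol the estimate is too low: a miss smaller than the card's mean error, 1.6 kcal/mol. At the saddle point, in eight of ten of the card's reactions C7-C9 measures between 2.16 Å and 2.32 Å; the card's estimate is 2.23 Å, the calculated length 2.22 Å.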